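Which groups sit on the reacting atoms? You can read them off the drawing: `C[S@@:1](=[O:6])[CH2:3][CH2:5]c1ccoc1>>C[S:1][OH:6].c1cc([CH:5]=[CH2:3])co1`. The step drawn here, read from left to right, is a sulfoxide syn elimination. Start at the sulfur of `C[S@@:1](=[O:6])[CH2:3][CH2:5]c1ccoc1`: S1 carries a methyl group, O6 and C3, and the drawing fixes its configuration. What is C3? It is a methylene carbon joined to S1 and C5. C5 is also a methylene carbon; it bears H5 and a furan ring, a five-membered ring with one oxygen, bonded through a ring carbon that is not next to that oxygen. Which bonds change? H5 passes from C5 to O6: H5-C5 breaks and H5-O6 forms. C3-S1 breaks as well, and C5-C3 rises to a double bond. What comes out? You get two molecules. In the sulfenic acid `C[S:1][OH:6]`, S1 bears the methyl group and a single bond to O6, and O6 bears the former H5. In `[CH2:3]=[CH:5]c1ccoc1`, the furan ring carries a vinyl group, with C5 on the ring and C3 at the end. Every barrier is taken from the reactant at its lowest located minimum; nothing was optimised in a solvent model: the gas-phase geometries are kept, and the energy in such a model is computed on them as they are; the barriers told here are electronic energies, all at B3LYP-D3(BJ)/def2-SVP. The barrier of this step is 26.3 kcal/mol in a conductor-like polarizable continuum model of acetonitrile, 25.4 kcal/mol in the SMD (solvation model based on density) continuum model of acetonitrile: the change of model shifts the barrier by -0.9 kcal/mol. Looking at all 96 counted steps of this class, the median of the shifts is -0.8 kcal/mol, and -1.0 kcal/mol to -0.4 kcal/mol is the span of eight in ten; this step, itself counted, lies within that span. When a further step of the class is taken up, its barrier in the conductor-like model of acetonitrile less 0.8 kcal/mol stands for the one in the SMD model of acetonitrile, in most cases within 0.4 kcal/mol (so far does the span reach from its median); the margin tells how well the one model's barrier can stand in for the other's, nothing on either model's accuracy. Carried out on this step, the rule gives 26.3 kcal/mol less 0.8 kcal/mol, that is 25.5 kcal/mol, beside 25.4 kcal/mol computed in the SMD model of acetonitrile, so that 0.1 kcal/mol lies between the two, inside the margin; had nothing been taken off, 0.9 kcal/mol would lie between the two.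

How often such an estimate holds was counted on some computed cases of the class; for further cases it may hold less often.

On the same geometries the more reliable ωB97M-V/def2-TZVP puts this step's gas-phase barrier 11.3 kcal/mol higher than B3LYP-D3(BJ)/def2-SVP does.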